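`FC(F)(F)[C:6]1=[C:2](C(F)(F)F)[C@@H:3]2O[C@H:8]1[CH:1]=[CH:9]2>>FC(F)(F)[C:6]#[C:2]C(F)(F)F.o1[cH:3][cH:9][cH:1][cH:8]1`

`COC(=O)C[C@:3]12O[C@H:8]([CH:1]=[CH:9]1)[C:6](C(F)(F)F)=[C:2]2C(F)(F)F>>COC(=O)C[c:3]1o[cH:8][cH:1][cH:9]1.FC(F)(F)[C:6]#[C:2]C(F)(F)F`

The pair shown is made of two reactions of a single class: from left to right as drawn, a retro-Diels-Alder loss of an alkyne from a 7-oxanorbornadiene to a furan each time.

The one change between the two structures is the group on C3: a hydrogen atom in the hydrogen member, a (methoxycarbonyl)methyl group in the (methoxycarbonyl)methyl member. On the left-hand side of each reaction stands one molecule, a bicycle with C3 and C8 as its bridgeheads. Three bridges join them: the ring oxygen, the pair C2 and C6, and the pair C9 and C1. On the right-hand side stand two molecules: the alkyne, with a trifluoromethyl group on each of C2 and C6, and a furan ring made of the oxygen, C3, C9, C1 and C8.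

For both members, two bonds break: C3-C2 and C8-C6. C3-C9 rises to a double bond, and C1-C8 does too. C6-C2 rises to a triple bond. C9-C1 drops to a single bond.

The changed group sits directly on C3, an atom whose bonds change. On the left-hand side, C3 is a bridgehead carrying the group, next to C2 and C9. On the right-hand side, C3 is the furan carbon beside the oxygen, still carrying it, and the alkyne holds no part of it. In the (methoxycarbonyl)methyl member, the methylene carbon is bonded to C3 and the ester group lies one atom further off.

Lower means more negative or less positive, and a lower member is named only where the two differ by more than 1.0 kcal/mol; both reaction energies are defined alike: the difference between the separate, relaxed molecules of the two sides, with the left-hand side subtracted; neither the kind of energy nor the medium changes: each number is an electronic reaction energy in the gas phase; the same structures, those optimised at B3LYP-D3(BJ)/def2-SVP, are used at both levels.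

The reaction energies at B3LYP-D3(BJ)/def2-SVP are 23.4 kcal/mol (the hydrogen member) and 25.8 kcal/mol (the (methoxycarbonyl)methyl member); the hydrogen member's reaction energy is the lower of the two, by 2.4 kcal/mol.

Taken at ωB97M-V/def2-TZVP, the reaction energy is 25.8 kcal/mol in the hydrogen member's case and 27.6 kcal/mol in the (methoxycarbonyl)methyl member's, so that the hydrogen member lies 1.8 kcal/mol lower.

Run the (methoxycarbonyl)methyl member's reaction forwards and the hydrogen member's backwards, on paper: the energy of that exchange is the (methoxycarbonyl)methyl member's reaction energy less the hydrogen member's.

Putting ωB97M-V/def2-TZVP in place of B3LYP-D3(BJ)/def2-SVP shifts the hydrogen member's reaction energy by +2.4 kcal/mol and the (methoxycarbonyl)methyl member's by +1.8 kcal/mol; the difference reads +2.4 kcal/mol at B3LYP-D3(BJ)/def2-SVP and +1.8 kcal/mol at ωB97M-V/def2-TZVP and so changes by 0.6 kcal/mol.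

In this class, where 202 pairs of 157 reactions are counted, the median shift of a reaction energy is 1.8 kcal/mol in size, the median change of a difference 0.4 kcal/mol; eight in ten differences change by 1.2 kcal/mol or less; a lower member can be named at B3LYP-D3(BJ)/def2-SVP in 108 pairs: at ωB97M-V/def2-TZVP the same member is lower in 98, the other in none, and the call is too close in 10; this pair was itself counted.

For one more pair from the class, estimate the difference at ωB97M-V/def2-TZVP by the one at B3LYP-D3(BJ)/def2-SVP; eight times out of ten the two lie within 1.2 kcal/mol; in 98 of the 108 ranked pairs the lower member stays the same; for a single reaction energy the median shift is 1.8 kcal/mol, two times the difference's 0.4 kcal/mol or more; the counts compare one setting with the other and give no verdict on either level.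

Carried over unchanged, this pair's difference would be off by 0.6 kcal/mol, within the 1.2 kcal/mol allowed; at B3LYP-D3(BJ)/def2-SVP as at ωB97M-V/def2-TZVP, the lower reaction energy belongs to the hydrogen member.

How often such an estimate holds was counted on some computed cases of the class; for further cases it may hold less often.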